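The forecaster could see the two drawn structures, the list of bonds that change, and the level and medium of the calculation. It saw no energy, no length and no bond order.

What do the structures show? The reactant is `C[C:2](=[C:6](C)C)[N:4](N)[CH3:9]` and the product is `C/[C:2]([C:6](C)(C)[CH3:9])=[N:4]\N`. In the reactant the methyl carbon C9 is bonded to N4, and N4 is bonded to C2. In the product C9 is bonded to C6. Between the two pictures C9-N4 breaks and C9-C6 forms. N4-C2 rises to a double bond, and C2-C6 drops to a single bond. The four reacting atoms C9, N4, C2 and C6 make up a ring at the transition state.

How high did the forecaster think the barrier would be? The forecaster reasoned that a saturated carbon could not easily bond to both of its partners at once in a ring of only four atoms. It thought that both partial bonds would be long and weak at the transition state. The forecaster judged that the nitrogen lone pair and the neighbouring double bond would give some help, but it expected this help to leave the barrier very high.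

Where did it expect the transition state to lie? The forecaster thought the product would be the more stable side, since a carbon-nitrogen double bond and a carbon-carbon single bond would replace a carbon-carbon double bond and a carbon-nitrogen single bond. With both partial bonds expected to stand away from their equilibrium lengths, the forecaster concluded that the transition state would be central. It expected the breaking bond to be stretched and the forming bond to be somewhat longer than the breaking one.

What does the saddle point look like? The calculation gives C9-C6 at 2.45 Å and C9-N4 at 2.09 Å at the transition state. On the meaning of the next numbers: the bond orders are of Wiberg's kind, in the IAO basis and the charges are IAO charges, at B3LYP-D3(BJ)/def2-SVP on the data set's geometries. The calculation gives C9-C6 with a bond order of 0.37 at the transition state and C9-N4 with a bond order of 0.45. The two other bonds of the ring appear as N4-C2 with a bond order of 1.52 and C2-C6 with a bond order of 1.30. On how far each has changed: C9-C6 stands at 38% of its change in bond order, and C9-N4 stands at 57% of its change in bond order. For the pair, on average the two forming and breaking bonds stand at 47% of their change in bond order.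

How high is the barrier? On the convention: barriers are counted from the reactant as the data set optimised it on its own; unless something else is named they are given in electronic energy, in the gas phase, at B3LYP-D3/TZVP. Bond orders and charges are ours, at B3LYP-D3(BJ)/def2-SVP on the geometries of the RGD1 data set; the energies are that set's own, at B3LYP-D3/TZVP; the set assigned the saddle point to this reaction with a trained classifier, and it reports no path followed from it at a DFT level. The calculation gives a 71.6 kcal/mol barrier in electronic energy at B3LYP-D3/TZVP in the gas phase (above the reactant as the data set optimised it on its own). For the two sides it gives a reaction energy in electronic energy at B3LYP-D3/TZVP in the gas phase (between the molecules of the two sides, each as the data set optimised it on its own) that comes to -18.9 kcal/mol. For the way back it gives a 90.6 kcal/mol reverse barrier in electronic energy at B3LYP-D3/TZVP in the gas phase (above the product as the data set optimised it on its own).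

What became of each item? On the barrier: the blind forecast of 54.0 kcal/mol for the barrier in electronic energy at B3LYP-D3/TZVP in the gas phase (above the reactant as the data set optimised it on its own) was 17.6 kcal/mol too low. On the place of the transition state: the blind forecast that the transition state would be central holds: the transition state is central. On the forming bond: the blind forecast of 2.20 Å for C9-C6 at the transition state was 0.25 Å too short. On the breaking bond: the forecast of 2.05 Å for C9-N4 was 0.04 Å too short, which counts as a hit.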